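Two bonds have to be made in `[CH:8]#[N+:6][S-:1].CC(C)N(C)[C:3]#[N:5]>>CC(C)N(C)[c:3]1[s:1][n:6][cH:8][n:5]1`, C8-N5 and S1-C3, and none has to be broken outright. As drawn, from left to right, this step is a 1,3-dipolar cycloaddition of a nitrile sulfide to a nitrile.

The nitrile sulfide `[CH:8]#[N+:6][S-:1]` is a chain of three heavy atoms, C8, N6 and S1. C8 carries one hydrogen and is triple-bonded to N6. N6 bears the formal positive charge, and S1, at the far end of the chain, bears the formal negative charge and no substituent. The nitrile `CC(C)N(C)[C:3]#[N:5]` is a cyanamide. Its C3 is triple-bonded to the terminal N5 and singly bonded to an amine nitrogen, which carries a methyl group and an isopropyl group. N5 has no substituent.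

The two ends of the chain meet the two atoms of the cyano group: C8 bonds to N5, and S1 bonds to C3. The pairing as drawn thus puts sulfur on the carbon that holds the amine nitrogen, and it puts the hydrogen-bearing carbon on the bare nitrogen. The drawn triple bonds C8-N6 and N5-C3 are also part of the change. Each stays between the same two atoms and, in a localised drawing of the product, stands as a double bond of the ring.

The product `CC(C)N(C)[c:3]1[s:1][n:6][cH:8][n:5]1` is a neutral five-membered ring of C3, S1, N6, C8 and N5, with no formal charges left. In it, C3 bears S1, N5 and the amine nitrogen, and C8 bears N5, N6 and its hydrogen.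

Both barriers are electronic energies in the gas phase, counted from the separated molecules, on geometries from B3LYP-D3(BJ)/def2-SVP. This step's barrier reads 2.0 kcal/mol at B3LYP-D3(BJ)/def2-SVP and 5.2 kcal/mol at B3LYP-D3(BJ)/def2-TZVP, a move by +3.2 kcal/mol. The 30 steps of its class computed alike show +3.0 kcal/mol in the median for that change, eight of ten between +2.1 kcal/mol and +3.5 kcal/mol: this step lies inside that span. In eight of ten or more of these steps the class's median, added to the barrier at B3LYP-D3(BJ)/def2-SVP, gave the barrier at B3LYP-D3(BJ)/def2-TZVP to within 0.9 kcal/mol: on a next step of the class computed alike allow for that much. For this step the sum is 5.0 kcal/mol and the barrier at B3LYP-D3(BJ)/def2-TZVP 5.2 kcal/mol: 0.2 kcal/mol apart, within the allowance; without the median added the miss is 3.2 kcal/mol; this step is itself among the 30 steps counted.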